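Question: which bonds change at the reacting atoms of `N#C[CH2:7][NH:9][CH:6]=[O:2]>>[H]/[N:9]=[CH:6]/[O:2][CH2:7]C#N`, and what barrier does this step have? As drawn, two groups sit on N9: a formyl group, whose carbon is C6 and whose oxygen is O2, and a cyanomethyl group, whose methylene carbon is C7. The reactant is a formamide, and N9 also bears one hydrogen. In this step, as in every member of its class, a carbon-oxygen bond forms, a carbon-nitrogen bond breaks, a carbon-nitrogen single bond becomes a double bond and a carbon-oxygen double bond becomes a single bond; the members are steps that start from one molecule, all from two public data sets and recomputed here. For the class it counts which bonds change and which of them share an atom, nothing else in the molecule; no member has more than 10 non-hydrogen atoms. C6 bears one hydrogen beside its double bond to O2, and O2 bears nothing else. C7 bears two hydrogens and stands between N9 and the carbon of the cyano group. Four changes link the two structures: O2-C7 forms, N9-C7 breaks, C6-N9 rises to a double bond and O2-C6 drops to a single bond. At the saddle point O2, C6, N9 and C7 make up a ring of four atoms. The product is an imidate: O2 now links C6 to C7, and N9 is an imine nitrogen bearing one hydrogen. Both barriers count from the minimum at the reactant end of the path, at B3LYP-D3(BJ)/def2-SVP in the gas phase, with geometries and harmonic frequencies of that level; in this class one molecule passes through the saddle point. At absolute zero the vibrations still hold energy, the zero-point energy; its change up to the saddle point corrects the electronic barrier. For this step the calculation gives 71.2 kcal/mol in electronic energy and 68.7 kcal/mol with zero-point energy: its correction is -2.5 kcal/mol. 111 steps counted for the class: a median correction of -2.5 kcal/mol, four in five between -2.8 kcal/mol and -1.6 kcal/mol; this step's correction lies inside that range. To estimate a further step of this class, take 2.5 kcal/mol off its electronic barrier and expect to be within 0.9 kcal/mol, as for at least four in five counted steps. Here: 68.7 kcal/mol with the median correction, 68.7 kcal/mol by the calculation: 0.0 kcal/mol apart, inside the margin.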